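`CC(C)(C)[C:8]#[N+:9][CH2-:6].FC(F)(F)[C:4]#[N:5]>>CC(C)(C)[C:8]1=[N:9][CH2:6][N:5]=[C:4]1C(F)(F)F`

`[CH:8]#[N+:9][CH2-:6].FC(F)(F)[C:4]#[N:5]>>FC(F)(F)[C:4]1=[N:5][CH2:6][N:9]=[CH:8]1`

One class holds both reactions shown: taken from left to right as drawn, either one is a 1,3-dipolar cycloaddition of a nitrile ylide to a cyano group.

Both reactions start from the same cyano partner: a trifluoromethyl group on C4, and C4 joined to N5 by a triple bond. Facing it stands a nitrile ylide, built in the tert-butyl member and in the hydrogen member alike as the chain of C8, N9 and C6. C8 is triple-bonded to N9, N9 carries a formal plus charge, and C6 is a methylene end with a formal minus charge. The right-hand side of each reaction is one molecule, a five-membered ring with no formal charges. Its ring atoms, in order, are C8, N9, C6, N5 and C4, and C4 closes back onto C8. Two bonds are new: C8-C4 forms, and C6-N5 forms. No bond breaks outright. C4-N5 drops to a double bond, and the triple bond from C8 to N9 is a double bond on the right-hand side as well. The one change between the members is the group on C8: a tert-butyl group in the tert-butyl member, a hydrogen in the hydrogen member. On both sides of each reaction that group stands directly on C8, an atom whose bonds change.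

Reaction energies are ranked with their signs, the more negative being the lower, and not ranked at 1.0 kcal/mol or less apart; right-hand side less left-hand side, taken between the separate, relaxed molecules of the two sides: that is either member's reaction energy; the four reaction energies are electronic energies, computed at B3LYP-D3(BJ)/def2-SVP; the four numbers rest on the structures optimised in the gas phase.

In the gas phase, -71.4 kcal/mol is computed as the reaction energy of the tert-butyl member, -70.2 kcal/mol as that of the hydrogen member: the tert-butyl member is lower in reaction energy by 1.2 kcal/mol.

In a conductor-like polarizable continuum model of acetonitrile the reaction energy of the tert-butyl member is -71.4 kcal/mol and that of the hydrogen member -70.6 kcal/mol: a difference of 0.8 kcal/mol, too close to call.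

The difference, the hydrogen member's reaction energy less the tert-butyl member's, is itself a reaction energy: that of a formal exchange, the hydrogen member's reaction run forwards and the tert-butyl member's run backwards.

Between the gas phase and the conductor-like model of acetonitrile the shifts in reaction energy are 0.0 kcal/mol for the tert-butyl member, -0.4 kcal/mol for the hydrogen member; that takes the difference from +1.2 kcal/mol to +0.8 kcal/mol: a change of 0.4 kcal/mol.

For this class the count runs over 38 pairs, which draw on 30 reactions: by size, reaction energies shift by 2.3 kcal/mol in the median and differences change by 0.4 kcal/mol; eight in ten differences change by no more than 1.4 kcal/mol; a lower member can be named in the gas phase in 27 pairs: in the conductor-like model of acetonitrile the same member is lower in 23, the other in none, and the call is too close in 4; this pair is part of that count.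

For a pair of the class that was not counted, take the difference as it stands in the gas phase and use that value in the conductor-like model of acetonitrile: eight pairs out of ten stay within 1.4 kcal/mol; the lower member stays the lower in 23 of 27 pairs that can be ranked; the 0.4 kcal/mol of a difference compares with 2.3 kcal/mol for a reaction energy on its own: at least double; whether the continuum model is right in itself, these counts do not say.

In this pair the difference changes by 0.4 kcal/mol, within the rule's 1.4 kcal/mol; in the gas phase the lower reaction energy belongs to the tert-butyl member; in the conductor-like model of acetonitrile the call is too close.

How often such an estimate holds was counted on some computed cases of the class; for further cases it may hold less often.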